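The forecaster could see the structures, the bonds that change, the level, the medium and the question asked, and it could see no number of the calculation. The reaction before it was `C[C@:7]12C[C@H](Sc3ccccc3)[C@H:1]([N:4]=[N:5]1)[N:8]=[N:2]2>>C[C:7]1=[N:5][N:4]=[CH:1][C@@H](Sc2ccccc2)C1.[N:8]#[N:2]`. As drawn, from left to right, this step is a retro-Diels-Alder loss of dinitrogen from the bicyclic adduct of an azine and an alkene.

The drawing can be read directly. C7 carries the methyl group and is bonded to N2 and N5. C1 carries a hydrogen and is bonded to N8 and N4. The phenylthio group stands on the saturated carbon next to C1, and a methylene group links that carbon to C7. Two bonds break in this step, C7-N2 and N8-C1. On the product side C7-N5 and C1-N4 each rise to a double bond, and N4-N5 drops to a single bond. N2-N8 rises to a triple bond in the departing dinitrogen.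

From these structures the forecaster reasoned that dinitrogen would be an extremely stable fragment. It expected a conjugated unit of two carbons and two nitrogens to remain in the ring. The forecaster concluded that the step should be strongly downhill. The forecaster reasoned that the leaving fragment would become so much more stable on its way out that the barrier should be eased. The forecaster judged that a figure for the barrier could be named from this alone.

The two bridgeheads were expected to differ slightly. The forecaster argued that the tertiary C7 should loosen its bond to N2 more readily than the secondary C1 would loosen its bond to N8. It expected the methyl group to stabilize the double bond developing at C7. The forecaster pictured C7-N2 as the more stretched of the two bonds at the saddle point. The forecaster reasoned that so strongly downhill a step should have an early transition state. It pictured dinitrogen as not yet complete at that point, and it expected both carbon-nitrogen bonds to be stretched a long way.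

Now the calculation, beginning at the methyl-bearing bridgehead. The path opens with C7-N2 measuring 1.49 Å at the reactant end of the path, and the optimised saddle point has C7-N2 measuring 1.80 Å at the transition state. The forecast of 2.20 Å for C7-N2 was 0.40 Å too long.

At the other bridgehead the path opens with N8-C1 measuring 1.48 Å at the reactant end of the path and arrives at N8-C1 measuring 1.80 Å at the transition state. The forecast of 2.08 Å for N8-C1 was 0.28 Å too long. Set side by side, C7-N2 at the transition state, 1.80 Å, and N8-C1, 1.80 Å, are about the same.

The same structure can also be described by its bonding, and by bond order is meant the Wiberg bond order in the IAO basis, by charge the IAO charge, at B3LYP-D3(BJ)/def2-SVP. The two breaking bonds stand at a bond order of 0.57 for C7-N2 at the transition state and a bond order of 0.58 for N8-C1. Within the departing nitrogen pair the saddle point has a bond order of 2.32 for N2-N8. The ring that stays behind carries a bond order of 1.24 for C7-N5, a bond order of 1.26 for C1-N4 and a bond order of 1.55 for N4-N5.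

The departing nitrogen atoms start out with a charge of -0.12 e on N2 at the reactant end of the path and a charge of -0.11 e on N8. The saddle point gives them a charge of -0.06 e on N2 at the transition state and a charge of -0.05 e on N8. The methyl-bearing bridgehead has a charge of 0.16 e on C7 at the reactant end of the path and then a charge of 0.17 e on C7 at the transition state. The other bridgehead has a charge of 0.01 e on C1 at the reactant end of the path and then a charge of 0.01 e on C1 at the transition state.

How far have the breaking bonds come? C7-N2 has covered 41% of the way to its product bond order, and N8-C1 has covered 40% of the way to its product bond order. The two breaking bonds have made 40% of their change in bond order on average. Next comes the place of the saddle point on the path. The blind forecast that the transition state would be early does not hold: the saddle point is central. The path has a single stage, and along the path C7-N2 and N8-C1 change together. At the transition state, C7-N2 and N8-C1 are about equally far along.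

The energies come last. Barriers are counted from the minimum at the reactant end of the path; unless something else is named they are given in electronic energy, in the gas phase, at ωB97M-V/def2-TZVP//B3LYP-D3(BJ)/def2-SVP. Between the two ends of the path the calculation places a reaction energy in electronic energy between the minima at the two ends of the path at ωB97M-V/def2-TZVP//B3LYP-D3(BJ)/def2-SVP in the gas phase that comes to -39.7 kcal/mol. Going from the gas phase to the SMD (solvation model based on density) continuum model of toluene at B3LYP-D3(BJ)/def2-SVP, in electronic energy, moves the barrier, counted from the reactant at its lowest located minimum, by 0.4 kcal/mol, which counts as about the same. Going from the gas phase to the SMD (solvation model based on density) continuum model of acetonitrile at B3LYP-D3(BJ)/def2-SVP, in electronic energy, moves the barrier, counted from the reactant at its lowest located minimum, by 0.4 kcal/mol, which counts as about the same. What remains is the height of the climb itself. The barrier in electronic energy above the minimum at the reactant end of the path in the gas phase, always with the saddle point and the minima on both sides as optimised at B3LYP-D3(BJ)/def2-SVP, comes to 8.4 kcal/mol at B3LYP-D3(BJ)/def2-SVP, 8.3 kcal/mol at B3LYP-D3(BJ)/6-31G(d), 10.3 kcal/mol at M06-2X/6-311+G(d,p), 11.7 kcal/mol at PBE0-D3(BJ)/def2-SVP and 11.3 kcal/mol at ωB97M-V/def2-TZVP. The blind forecast of 19.0 kcal/mol for the barrier in electronic energy above the minimum at the reactant end of the path at ωB97M-V/def2-TZVP//B3LYP-D3(BJ)/def2-SVP in the gas phase was 7.7 kcal/mol too high.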